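`C[C:10]#[N+:9][N-:5][C:3](c1ccccc1)=[C:1](C)[CH3:2]`

You have one bond to make, H2-C10, and one to break, H2-C2, in this reaction: `C[C:10]#[N+:9][N-:5][C:3](c1ccccc1)=[C:1](C)[CH3:2]>>C/[CH:10]=[N:9]/[N:5]=[C:3](/c1ccccc1)[C:1](C)=[CH2:2]`. The step drawn here, read from left to right, is a [1,6] shift of hydrogen from a methyl group, cis to the dipole on the far carbon of the vinyl group, to the nitrile carbon of an N-vinyl nitrile imine, giving an azine. This shift is one of two rival steps of this nitrile imine, and this calculation does not show it to beat the other, ring closure to a 4H-pyrazole.

Now read the structure with me. H2 sits on C2, a methyl carbon on C1. C1 carries a second methyl group and is double-bonded to C3, and C3 bears the phenyl ring and N5. Next comes N9, with its positive formal charge beside the negative N5, and then C10, which carries a methyl group. So C2, C1, C3, N5, N9 and C10 make a chain of six atoms, and H2 goes from one end of it to the other. The chain has to be redrawn as well: C2-C1 rises to a double bond, C1-C3 drops to a single bond, C3-N5 rises to a double bond, and N9-C10 goes from drawn triple to drawn double.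

Which questions do you carry to the saddle point? How long are the two bonds to H2 there, how far has each come, and what charge does H2 hold?

Start with the lengths. The reactant has H2-C2 at 1.11 Å at the reactant end of the path, and the product has H2-C10 at 1.10 Å at the product end of the path. The saddle point has a single imaginary frequency of 1232i cm-1, and its geometry has H2-C10 at 1.41 Å and H2-C2 at 1.32 Å at the transition state. What does that mode stretch? Of the stretching of the two forming and breaking bonds in the imaginary mode, H2-C10 makes up 51%.

How far has each bond come? For that you need a definition: bond orders are Wiberg bond orders in the IAO basis and charges are IAO charges, at B3LYP-D3(BJ)/def2-SVP. The calculation has a bond order of 0.40 for H2-C10 at the transition state and a bond order of 0.52 for H2-C2. Put as progress, H2-C10 has made 43% of its change in bond order, and H2-C2 has made 45% of its change in bond order. Which of the two has come further? H2-C2 and H2-C10 are about equally far along at the transition state.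

What about the chain between them? Its transition state has a bond order of 1.28 for C2-C1 at the transition state, a bond order of 1.41 for C1-C3 and a bond order of 1.29 for C3-N5. On the nitrogen side you find a bond order of 1.37 for N9-N5 and a bond order of 1.98 for N9-C10.

Where between reactant and product does the saddle point lie? On average the two forming and breaking bonds stand at 44% of their change in bond order, and this is a central transition state. How many stages are there? The path runs in one stage.

What charge does H2 carry across? Compare H2 with a charge of 0.13 e at the reactant end of the path and H2 with a charge of 0.12 e at the transition state.

Now the energy: unless something else is named, barriers are counted from the minimum at the reactant end of the path and given in electronic energy, in the gas phase, at ωB97M-V/def2-TZVP//B3LYP-D3(BJ)/def2-SVP. For the climb to the saddle point, the calculation gives a barrier that comes to 21.5 kcal/mol above the minimum at the reactant end of the path, in electronic energy at ωB97M-V/def2-TZVP//B3LYP-D3(BJ)/def2-SVP in the gas phase. And where does the step end? The azine stands at a reaction energy that comes to -30.8 kcal/mol between the minima at the two ends of the path, in electronic energy at ωB97M-V/def2-TZVP//B3LYP-D3(BJ)/def2-SVP in the gas phase.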